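`C[S@@:1](=[O:4])[CH:3]1CCC(C(F)(F)F)(C(F)(F)F)C[CH2:8]1`

The reacting sulfur S1 carries a methyl group and the oxygen O4, and its remaining partner is the ring carbon C3, in the step `C[S@@:1](=[O:4])[CH:3]1CCC(C(F)(F)F)(C(F)(F)F)C[CH2:8]1>>C[S:1][OH:4].FC(F)(F)C1(C(F)(F)F)CC[CH:3]=[CH:8]C1`. Next to C3 stands the ring carbon C8, which carries the hydrogen H8 and one further hydrogen.

The step drawn here, read from left to right, is a sulfoxide syn elimination.

What does the rest of the reactant hold? It is a six-membered carbon ring. Beside S1 and C8, the carbon C3 carries one hydrogen and a ring methylene group. Going round from C8, the ring holds one methylene group, then the carbon that bears two trifluoromethyl groups, then two further methylene groups, which close on C3.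

Which bonds change between the named atoms? The hydrogen H8 passes from C8 to O4: H8-C8 breaks and H8-O4 forms. C3-S1 breaks. C8-C3 rises to a double bond. The sulfur-oxygen bond is drawn double in the reactant and single on the product side.

What stands on the right of the arrow? One molecule has become two. The ring product is a six-membered carbon ring with a double bond between C3 and C8, each of which carries one hydrogen. The other product is an open chain: the methyl group on S1, S1 on O4, and the former H8 on O4.

All barriers rest on electronic energies from B3LYP-D3(BJ)/def2-SVP; a solvent model enters by single points alone, on the geometries optimised in the gas phase; each barrier stands above the reactant at its lowest located minimum.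

This step's barrier is 24.7 kcal/mol in the gas phase and 27.2 kcal/mol in a conductor-like polarizable continuum model of acetonitrile, a shift of +2.5 kcal/mol with the change of medium.

Taking the 127 counted steps of the class together, a median shift of +2.0 kcal/mol is found, and a span of +0.8 kcal/mol to +3.0 kcal/mol for eight of ten; this step, itself counted, lies within that span.

Turning to a further step of this class, its barrier in the gas phase plus 2.0 kcal/mol stands for the one in the conductor-like model of acetonitrile; the margin on that is 1.2 kcal/mol (so far does the span reach from its median); the margin tells how well the one medium's barrier can stand in for the other's, nothing on the continuum model's accuracy; more than half of the median shift is margin here (1.2 kcal/mol of 2.0 kcal/mol): the direction carries to a further step, the size much less so.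

This step's barrier by the rule is 24.7 kcal/mol plus 2.0 kcal/mol, which is 26.7 kcal/mol, while the conductor-like model of acetonitrile gives 27.2 kcal/mol, and that leaves 0.5 kcal/mol, inside the margin; had nothing been added, 2.5 kcal/mol would lie between the two. This step's gas-phase barrier is better taken from ωB97M-V/def2-TZVP, which on the same geometries gives 35.7 kcal/mol.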